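Which bonds change, and between which named atoms, in the step `CC(=O)N(C)[CH2:5][CH2:4][Se@@:3](C)=[O:6]>>CC(=O)N(C)[CH:5]=[CH2:4].C[Se:3][OH:6]`?

C5 is the carbon on the amide nitrogen: it bears that nitrogen, C4, H5 and one further hydrogen. The nitrogen also carries a methyl group and an acetyl group, and these stand outside the named atoms. C4 is a methylene carbon between C5 and Se3. Se3 carries a methyl group, C4 and O6, and O6 is drawn with a double bond to Se3 and bears nothing else. The drawn reactant marks Se3 as a stereocentre.

As drawn, from left to right, this step is a selenoxide syn elimination.

The reactant `CC(=O)N(C)[CH2:5][CH2:4][Se@@:3](C)=[O:6]` is a single molecule in which a chain of two carbons, C5 and C4, joins the amide nitrogen to selenium. H5 stands on C5 and O6 stands on Se3, with C4 between C5 and Se3. Within this one molecule, H5 passes from C5 to O6: H5-O6 forms and H5-C5 breaks. C4-Se3 breaks as well, and the selenium part leaves the carbon chain. C5-C4 rises to a double bond.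

Two molecules stand on the right. In `[CH2:4]=[CH:5]N(C)C(C)=O` the new feature is the double bond C5-C4: C5 now bears the amide nitrogen and one hydrogen, and C4 is a terminal methylene carbon with two hydrogens. In `C[Se:3][OH:6]`, Se3 now bears its methyl group and O6, drawn with a single bond, and O6 bears the former H5.

Counted from the reactant at its lowest located minimum; in this class one molecule passes through the saddle point; all at B3LYP-D3(BJ)/def2-SVP in the gas phase, the geometries and harmonic frequencies too. The energy that vibrations keep at absolute zero, the zero-point energy, differs between starting point and saddle point: that difference is added. The barrier goes from 18.0 kcal/mol in electronic energy to 14.4 kcal/mol with zero-point energy: by -3.6 kcal/mol. Four in five of 69 counted reactions of the class show a correction from -3.9 kcal/mol to -3.3 kcal/mol, median -3.6 kcal/mol. For a further reaction of the class: its electronic barrier less 3.6 kcal/mol, margin 0.3 kcal/mol: enough in at least four of five counted reactions. For this reaction the median correction gives 14.4 kcal/mol, the computed barrier 14.4 kcal/mol: a gap of 0.0 kcal/mol, inside the margin.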